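`Fc1ccc([C@@:4]23O[C@@H:5]([CH:8]=[CH:1]2)[C:6](C(F)(F)F)=[C:7]3C(F)(F)F)cc1`

C4-C1 and C5-C8 are the two bonds that have to break in this reaction, and no bond has to be made between atoms that start unconnected: `Fc1ccc([C@@:4]23O[C@@H:5]([CH:8]=[CH:1]2)[C:6](C(F)(F)F)=[C:7]3C(F)(F)F)cc1>>Fc1ccc(-[c:4]2o[cH:5][c:6](C(F)(F)F)[c:7]2C(F)(F)F)cc1.[CH:1]#[CH:8]`. As drawn, from left to right, this step is a retro-Diels-Alder loss of an alkyne from a 7-oxanorbornadiene to a furan. The reactant is a bicycle with two bridgehead carbons, C4 and C5, joined by an oxygen bridge and by two carbon bridges. C4 carries a para-fluorophenyl group and C5 carries a hydrogen. One carbon bridge is the double bond C8-C1, with one hydrogen on each of its carbons and no other group. The other carbon bridge is the double bond C7-C6, and each of its two carbons carries a trifluoromethyl group. C1 is attached to C4 and C8 to C5, while C7 is attached to C4 and C6 to C5. Breaking C4-C1 and C5-C8 frees the bridge C8-C1 as acetylene, in which C8-C1 is a triple bond. In the other product, C4-C7 rises to a double bond, C6-C5 rises to a double bond, and C7-C6 drops to a single bond. C4 and C5 are now the two furan carbons beside the ring oxygen, one bearing the para-fluorophenyl group and the other a hydrogen, and C6 and C7 are the two furan carbons bearing the trifluoromethyl groups. B3LYP-D3(BJ)/def2-SVP, gas phase, for energies, geometries and harmonic frequencies alike; in this class one molecule passes through the saddle point, and both barriers count from the reactant at its lowest located minimum. To the electronic barrier is added the change in zero-point energy, the energy that a molecule's vibrations keep even at absolute zero. -2.9 kcal/mol: that is the correction of this step, whose barrier is 33.9 kcal/mol in electronic energy and 31.0 kcal/mol with zero-point energy. Counted over 222 of the class's steps, the correction has a median of -2.9 kcal/mol; the middle four fifths reach from -3.4 kcal/mol to -2.3 kcal/mol; the step told here lies inside that range. With only the electronic barrier of a further step in hand: take off 2.9 kcal/mol, keep 0.6 kcal/mol as margin; at least four of five counted steps lay inside. Applied here the rule yields 31.0 kcal/mol, the calculation 31.0 kcal/mol; that leaves 0.0 kcal/mol, which is inside the margin.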